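Look at the bonds in `[CH:4]#[N+:7][O-:2].FC(F)(F)[C:3]#[N:9]>>FC(F)(F)[c:3]1[o:2][n:7][cH:4][n:9]1`: C4-N9 has to form and O2-C3 has to form. Those are the two new bonds of the step; N7-O2, C4-N7 and N9-C3 stay in place as drawn, each of them now a ring bond. As drawn, from left to right, this step is a 1,3-dipolar cycloaddition of a nitrile oxide to a nitrile. Partner A is `[CH:4]#[N+:7][O-:2]`, which bears O2, C4 and N7, and partner B is `[N:9]#[C:3]C(F)(F)F`, which bears C3 and N9. In partner A, C4 carries a hydrogen and a triple bond to N7; N7 bears a positive formal charge and O2 a negative one. In partner B, C3 carries the trifluoromethyl group and a triple bond to N9. The product is a ring of five atoms. Walk round it and you pass C3, O2, N7, C4 and N9.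

That leaves you with some open questions. Do the two new bonds move at one pace? Which partner hands electrons to which? What does it cost to bend each partner into shape? And how high is the climb?

Go to the saddle point. The optimised structure has 2.08 Å for C4-N9 and 2.15 Å for O2-C3 at the transition state, and it carries a single imaginary frequency of 440i cm-1. Now compare the finished ring, with C4-N9 measuring 1.37 Å at the product end of the path and O2-C3 measuring 1.33 Å.

How far has each bond come? Charges are IAO charges and bond orders are Wiberg bond orders in the IAO basis, at B3LYP-D3(BJ)/def2-SVP. C4-N9 stands at 25% of its change in bond order at the transition state, and O2-C3 stands at 20% of its change in bond order. At the transition state, C4-N9 and O2-C3 are about equally far along, with a synchronicity of 0.90 at the transition state. Where on the path are you, then? The transition state is early, and the path runs in one stage.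

Now the electrons. Which way do they go? Partner A has given up 0.06 e of charge at the transition state, and partner B has taken up 0.06 e of charge at the transition state. What do the frontier orbitals say on that question? Here, the gap from the HOMO of partner B to the LUMO of partner A at B3LYP-D3(BJ)/def2-SVP, 11.0 eV, is larger than the gap from the HOMO of partner A to the LUMO of partner B at B3LYP-D3(BJ)/def2-SVP, 6.6 eV. And at the carbon end of partner A? Set a charge of -0.17 e on C4 at the reactant end of the path beside a charge of -0.04 e on C4 at the transition state.

Next, the cost of bending, and with it the energies. The level is ωB97X-D/def2-SVP//B3LYP-D3(BJ)/def2-SVP in the gas phase and the energies are given in electronic energy, unless something else is named; a barrier is counted from the complex of the two partners. For the two partners, the electronic distortion energy of partner A at B3LYP-D3(BJ)/def2-SVP in the gas phase, 21.1 kcal/mol, is larger than that of partner B, 4.0 kcal/mol. Set beside that cost comes an electronic interaction energy of -14.6 kcal/mol between the two distorted partners at the transition state at B3LYP-D3(BJ)/def2-SVP in the gas phase.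

So how high is the climb? The calculation gives a barrier of 18.2 kcal/mol in electronic energy above the complex of the two partners at ωB97X-D/def2-SVP//B3LYP-D3(BJ)/def2-SVP in the gas phase. And where does the step end? You arrive at a reaction energy of -60.0 kcal/mol in electronic energy between the minima at the two ends of the path at ωB97X-D/def2-SVP//B3LYP-D3(BJ)/def2-SVP in the gas phase.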